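The question is how high the barrier of the step `CC[C:5](C)=[N+:4]=[N-:9].FC(F)C[C:7]#[CH:3]>>CC[C@@:5]1(C)[N:4]=[N:9][C:7](CC(F)F)=[CH:3]1` stands, how long the two forming bonds are at the transition state, and where on the path that transition state lies.

What the forecaster could see were the structures, the bonds that change, the level and the medium, and it could see no number of the calculation. The step drawn here, read from left to right, is a 1,3-dipolar cycloaddition of a diazo compound to an alkyne. Partner A is `CC[C:5](C)=[N+:4]=[N-:9]`, which bears N4, C5 and N9, and partner B is `[CH:3]#[C:7]CC(F)F`, which bears C3 and C7.

Read from the drawing, C5 carries a methyl and an ethyl group and is bonded to N4, and N4 is bonded to the terminal N9. C3 is the terminal alkyne carbon with its hydrogen, and C7 carries the methylene group that leads to the difluoromethyl end. Two bonds form, C5-C3 and N9-C7, so a ring of five atoms closes through C5, N4, N9, C7 and C3. In the drawn product C3 and C7 are joined by a double bond, N4 and N9 are joined by a double bond, and C5-N4 drops to a single bond.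

The forecaster reasoned that C5 would be the nucleophilic end of the dipole. The two alkyl groups on C5 should raise the donor orbital of the dipole and help the interaction. The difluoromethyl end should lower the acceptor orbital of the alkyne only weakly. The forecaster inferred a figure for the barrier from these effects. The forecaster expected C5-C3 to be the shorter of the two forming distances at the transition state, because C5 would be the attacking carbon. The forecaster judged that both distances would remain remote from their final bond lengths. It expected the alkyne to be bent only slightly. The forecaster concluded that the transition state would resemble the separated molecules and would be early.

The calculation now takes over. The path runs in one stage, with a single imaginary frequency of 436i cm-1 at the saddle point. C5-C3 makes up 61% of the stretching of the two forming bonds in the imaginary mode, and N9-C7 makes up 39% of the stretching of the two forming bonds in the imaginary mode.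

Geometry comes next. The optimised saddle point has C5-C3 at 2.23 Å at the transition state, and the forecast of 2.25 Å for C5-C3 is 0.02 Å longer than the calculated value and counts as a hit. For the other new bond the structure shows N9-C7 at 2.42 Å: the forecast of 2.55 Å for N9-C7 is 0.13 Å longer than the calculated value and counts as a hit. The path ends with C5-C3 at 1.50 Å at the product end of the path and N9-C7 at 1.44 Å.

Bonding is the next matter. The bond orders are of Wiberg's kind, in the IAO basis and the charges are IAO charges, at B3LYP-D3(BJ)/def2-SVP. At the saddle point the two forming bonds carry a C5-C3 bond order of 0.29 at the transition state and an N9-C7 bond order of 0.22. Among the bonds already present, the computed structure has a C5-N4 bond order of 1.29, a C3-C7 bond order of 2.58 and an N4-N9 bond order of 2.26. C5-C3 stands at 29% of its change in bond order, and N9-C7 stands at 20% of its change in bond order. On average the two forming bonds stand at 24% of their change in bond order. On the look of the transition state, the blind forecast that the transition state would be early holds: the saddle point is early.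

Charge and orbitals come next. Partner A has given up 0.12 e of charge at the transition state, and partner B has taken up 0.12 e of charge at the transition state. For the separate partners, the gap from the HOMO of partner A to the LUMO of partner B at B3LYP-D3(BJ)/def2-SVP, 6.0 eV, is smaller than the gap from the HOMO of partner B to the LUMO of partner A at B3LYP-D3(BJ)/def2-SVP, 6.7 eV.

The energies remain. Energies are given in electronic energy at ωB97M-V/def2-TZVP//B3LYP-D3(BJ)/def2-SVP in the gas phase and a barrier is counted from the separated molecules, unless something else is named. The whole step has a reaction energy that comes to -61.9 kcal/mol in electronic energy between the separate, relaxed molecules of the two sides at ωB97M-V/def2-TZVP//B3LYP-D3(BJ)/def2-SVP in the gas phase. The saddle point divides into distortion and interaction: the 14.5 kcal/mol of electronic energy to distort partner A, the 8.5 kcal/mol of electronic energy to distort partner B and the electronic interaction energy of -16.0 kcal/mol between them add up to the barrier of 7.0 kcal/mol in electronic energy above the separated molecules at B3LYP-D3(BJ)/def2-SVP in the gas phase. The barrier of the step itself is a 10.2 kcal/mol barrier in electronic energy above the separated molecules at ωB97M-V/def2-TZVP//B3LYP-D3(BJ)/def2-SVP in the gas phase. The blind forecast of 13.0 kcal/mol for the barrier in electronic energy above the separated molecules at ωB97M-V/def2-TZVP//B3LYP-D3(BJ)/def2-SVP in the gas phase lies 2.8 kcal/mol over the calculated value.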